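`C[O:5][C:9](=[O:1])/[C:4](C)=[C:8](\C)N>>C[O:5][C:8](C)(N)[C:4](C)=[C:9]=[O:1]`

As drawn, the starting molecule is a methyl ester joined to an alkene that bears a methyl group on each carbon and an amino group at the end remote from the ester. In the product the methoxy group sits on the carbon that holds the amino group, and a ketene stands where the ester was. C8-O5 forms and C9-O5 breaks.

In e, and in the order reactant end of the path, transition state, product end, the labelled atoms bear these IAO charges, at B3LYP-D3(BJ)/def2-SVP: C8 0.17, 0.33, 0.34; C4 -0.16, -0.27, -0.22; C9 0.48, 0.41, 0.41; O5 -0.36, -0.38, -0.42; O1 -0.49, -0.44, -0.29.

C4 is the alkene carbon next to the carbonyl carbon C9, and it carries a methyl group; among the labelled atoms C4 has become more negative by 0.11 e on the way to the transition state, more than any other.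

C8 is the alkene carbon that holds the amino group and a methyl group, the atom to which the methoxy oxygen O5 becomes bonded; on the way to the transition state C8 has become more positive by 0.16 e: the largest such shift among the labelled atoms.

Taken together, the labelled atoms bear more charge, whatever its sign, at the transition state than at either end of the path.

Bond by bond, the Wiberg order (IAO basis, at B3LYP-D3(BJ)/def2-SVP) at the reactant end of the path, the transition state, the product end: C8-O5 0.01, 0.46, 0.90; C9-O5 1.03, 0.53, 0.01; C4-C8 1.57, 1.01, 0.93; C9-C4 1.09, 1.48, 1.68; C9-O1 1.69, 1.78, 2.03.

The methoxy oxygen O5 is the atom shared by C8-O5 and C9-O5, and at the transition state the bonds that form or break have gone through about the same share of their change in bond order: 49% to 50%.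

Added up over the changing bonds that end at one atom, the Wiberg orders at the reactant end of the path, at the transition state and at the product end come to: C4 (C4-C8 and C9-C4): 2.66, 2.49, 2.61, lowest at the transition state; C8 (C8-O5 and C4-C8): 1.58, 1.47, 1.83, lowest at the transition state.

For the passage of the methoxy group from the ester carbon C9 to C8, the calculation gives a barrier in electronic energy above the minimum at the reactant end of the path at ωB97M-V/def2-TZVP//B3LYP-D3(BJ)/def2-SVP in the gas phase that comes to 48.6 kcal/mol.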